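`[CH:5]#[N+:2][NH-:1].O=C(C(F)(F)F)[CH:9]=[CH2:6]`

Groups first, for my own later use: beyond the chain that joins them, C5 and N1 each carry one hydrogen and nothing else, C6 is a plain methylene end, and C9 carries one hydrogen and a ketone carbonyl whose far side is a trifluoromethyl group. The step as drawn: `[CH:5]#[N+:2][NH-:1].O=C(C(F)(F)F)[CH:9]=[CH2:6]>>O=C(C(F)(F)F)[C@H:9]1[NH:1][N:2]=[CH:5][CH2:6]1`. The step drawn here, read from left to right, is a 1,3-dipolar cycloaddition of a nitrile imine to an alkene.

The nitrile imine `[CH:5]#[N+:2][NH-:1]` is a chain of three heavy atoms, C5, N2 and N1. C5 is triply bonded to N2, N2 bears the formal positive charge, and N1 bears the formal negative charge. The alkene `[CH2:6]=[CH:9]C(=O)C(F)(F)F` has its double bond between C6 and C9. The carbonyl carbon is bonded to C9, to the oxygen and to the trifluoromethyl group, and that whole ketone side stays as drawn on both sides of the arrow.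

Two bonds form: C5-C6 joins the carbon end of the nitrile imine to the methylene end of the alkene, and N1-C9 joins its nitrogen end to the alkene carbon that bears the ketone. C5-N2 drops to a double bond. C6-C9 drops to a single bond. N2-N1 is drawn single on both sides.

New in the product `O=C([C@@H:9]1[CH2:6][CH:5]=[N:2][NH:1]1)C(F)(F)F` is a ring of five atoms, N1, N2, C5, C6 and C9, closed by C5-C6 and N1-C9. The formal charges are gone. N1 now bears its hydrogen and two ring bonds, C5 its hydrogen and the double bond to N2, C6 two hydrogens, and C9 a hydrogen and the ketone side, with one configuration drawn at that carbon.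

Counted from the complex of the two partners: electronic energies, gas phase, geometries from B3LYP-D3(BJ)/def2-SVP throughout. A complex of the two molecules lies 6.1 kcal/mol below them at M06-2X/def2-TZVP, and the saddle point 0.8 kcal/mol below them: counted from the separated molecules the barrier would be negative, so the barriers here count from the complex. At M06-2X/def2-TZVP this step's barrier is 5.3 kcal/mol, at ωB97M-V/def2-TZVP 4.8 kcal/mol: a move by -0.5 kcal/mol. Eight of ten of the 285 steps of its class computed alike show a move between -1.4 kcal/mol and -0.5 kcal/mol, with a median of -1.0 kcal/mol: this step lies at the upper edge of that span. In eight of ten or more of these steps the class's median, added to the barrier at M06-2X/def2-TZVP, gave the barrier at ωB97M-V/def2-TZVP to within 0.5 kcal/mol: on a next step of the class computed alike allow for that much. For this step too the sum came within the allowance: 4.3 kcal/mol, 0.5 kcal/mol from its barrier at ωB97M-V/def2-TZVP; taken as it is, the barrier at M06-2X/def2-TZVP misses that at ωB97M-V/def2-TZVP by 0.5 kcal/mol; this step is itself among the 285 steps counted.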